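What the forecaster could see were the drawn structures, the list of bonds that change, and the level and medium of the calculation that was to come. What it could not see was any number: no geometry of the saddle point, no energy, no bond order. The reactant is `C=CNC(N)(N)O`, written with labels as `C=[CH:6][NH:1]C(N)(N)O`. Nitrogen N1 carries hydrogen H1, the vinyl carbon C6, and a carbon that bears two amino groups and a hydroxyl group. C6 carries H6 and is double-bonded to a terminal methylene carbon. The products are `C=[C:6]=[N:1]C(N)(N)O` and dihydrogen. Between the two drawings C6-H6 breaks, N1-H1 breaks, and H1-H6 forms. N1-C6, drawn single in the reactant, rises to a double bond in the product. The four reacting atoms N1, C6, H6 and H1 make up a four-membered ring at the transition state.

The forecaster reasoned that a loss of dihydrogen from two neighbouring atoms through a ring of four would be intrinsically costly. It argued that the two hydrogens would have to come within bonding distance of each other while each remained partly attached to its heavy atom, and that the phases of the orbitals involved would be unfavourable. The substituent on nitrogen was expected to help the developing cumulated system only mildly, and the forecaster thought that it would take no direct part. The forecaster judged the cumulated product to be the less stable side, and it concluded that the transition state would look like the product. From that the forecaster inferred that the new bond between the hydrogens would be close to complete, and that the bond from nitrogen to hydrogen would be clearly stretched.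

The geometry comes first. The calculation gives 1.00 Å for H1-H6 and 1.41 Å for C6-H6 and 1.48 Å for N1-H1 at the transition state. How much bonding goes with these distances needs a definition: bond orders are Wiberg bond orders in the IAO basis and charges are IAO charges, at B3LYP-D3(BJ)/def2-SVP on the data set's geometries. On that scale the calculation gives a bond order of 0.35 for H1-H6 at the transition state, a bond order of 0.47 for C6-H6 and a bond order of 0.34 for N1-H1. For the bond between the two heavy atoms it gives a bond order of 1.59 for N1-C6. Expressed as shares of each bond's change, H1-H6 has made 34% of its change in bond order, and N1-H1 has made 63% of its change in bond order. In bond order, then, H1-H6 is less far along than the nearly complete bond that the forecaster expected. For the bond from carbon to hydrogen, C6-H6 has made 51% of its change in bond order. Over all of them, on average the three forming and breaking bonds stand at 49% of their change in bond order. The charges within the ring are given as a charge of -0.38 e on N1 and a charge of 0.21 e on H1.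

The energies need their convention: barriers are counted from the reactant as the data set optimised it on its own; unless something else is named they are given in electronic energy, in the gas phase, at B3LYP-D3/TZVP. The saddle point and the energies, at B3LYP-D3/TZVP, come from the RGD1 data set, which assigned the saddle point to this reaction with a trained classifier and reports no path followed from it at a DFT level; ours, on the data set's geometries, are the bond orders and charges, at B3LYP-D3(BJ)/def2-SVP. For the forward step the calculation gives a barrier of 106.4 kcal/mol in electronic energy at B3LYP-D3/TZVP in the gas phase (above the reactant as the data set optimised it on its own). The two sides are separated by a 34.3 kcal/mol reaction energy in electronic energy at B3LYP-D3/TZVP in the gas phase (between the molecules of the two sides, each as the data set optimised it on its own). For the back reaction, the addition of dihydrogen to N1 and C6, the calculation gives a reverse barrier of 72.1 kcal/mol in electronic energy at B3LYP-D3/TZVP in the gas phase (above the separate products, each as the data set optimised it on its own).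

The verdicts can now be taken item by item. On the height of the step: the blind forecast of 85.0 kcal/mol for the barrier in electronic energy at B3LYP-D3/TZVP in the gas phase (above the reactant as the data set optimised it on its own) was 21.4 kcal/mol too low. On the character of the saddle point: the blind forecast that the transition state would be late does not hold: the transition state is central. On the distance between the two hydrogens: the blind forecast of 1.00 Å for H1-H6 at the transition state was exactly right, which counts as a hit. On the bond from nitrogen to its hydrogen: the forecast of 1.35 Å for N1-H1 was 0.13 Å too short, which counts as a hit.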